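The forecaster could see the two drawn reactants, the drawn product and the list of bonds that change. It could see no geometry of the saddle point, no energy and no bond order. The reactants are `[H]/[N:1]=[N:5]/C` and `N=[C:2](N)[NH2:6]`, and the product is the single molecule `[H]/N=[C:2](/N)[NH:1][N:5](C)[NH2:6]`. Read off the drawings, N1-C2 forms and N5-N6 forms, while C2-N6 breaks. The amino nitrogen N6 sits on carbon C2 in the reactant and on N5, the nitrogen that carries the methyl group, in the product. The double bond N5-N1 drops to a single bond. The four reacting atoms N1, C2, N6 and N5 make a ring of four at the saddle point.

The forecaster reasoned that the bond from C2 to N6 is strengthened by delocalisation over the three nitrogens around that carbon, so that breaking it should be costly. It reasoned that the new link between N5 and N6 would join two nitrogens that each carry a lone pair, and that such a link should be weak. The forecaster argued that the pi bond between the two nitrogens of the first reactant would be given up as well. The forecaster thought that the methyl group on N5 would do nothing to ease the step. On the barrier, it expected the height that it associated with a four-centre swap of a sigma bond against a pi bond. On the geometry, the forecaster pictured the breaking bond at C2 as clearly stretched, and it expected the new nitrogen-nitrogen bond to be somewhat above its final length. The forecaster concluded that the transition state would be central.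

Now to what the calculation gives, geometry ahead of energy. The four-membered ring at the saddle point has N1-C2 at 1.99 Å and N5-N6 at 1.62 Å and C2-N6 at 1.59 Å at the transition state. For what follows, the bond orders are of Wiberg's kind, in the IAO basis and the charges are IAO charges, at B3LYP-D3(BJ)/def2-SVP on the data set's geometries. The calculation gives an N1-C2 bond order of 0.39 at the transition state, an N5-N6 bond order of 0.76 and a C2-N6 bond order of 0.76. On how far each has changed: N5-N6 stands at 77% of its change in bond order, and C2-N6 stands at 32% of its change in bond order. For the bond to carbon that forms, N1-C2 stands at 35% of its change in bond order. Over the whole ring, the three forming and breaking bonds have made 48% of their change in bond order on average. The charges at the two atoms of the new carbon-nitrogen bond come out as C2 with a charge of 0.36 e and N1 with a charge of -0.55 e.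

For the energies, barriers are counted from the separate reactants, each as the data set optimised it on its own; unless something else is named they are given in electronic energy, in the gas phase, at B3LYP-D3/TZVP. The saddle point and the energies, at B3LYP-D3/TZVP, come from the RGD1 data set, which assigned the saddle point to this reaction with a trained classifier and reports no path followed from it at a DFT level; ours, on the data set's geometries, are the bond orders and charges, at B3LYP-D3(BJ)/def2-SVP. The calculation gives a barrier of 66.3 kcal/mol in electronic energy at B3LYP-D3/TZVP in the gas phase (above the separate reactants, each as the data set optimised it on its own). Between the two sides it gives a reaction energy of 1.8 kcal/mol in electronic energy at B3LYP-D3/TZVP in the gas phase (between the molecules of the two sides, each as the data set optimised it on its own). For the way back the calculation gives a reverse barrier in electronic energy at B3LYP-D3/TZVP in the gas phase (above the product as the data set optimised it on its own) that comes to 64.5 kcal/mol.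

That leaves the verdicts, item by item. On the height of the barrier: the blind forecast of 54.0 kcal/mol for the barrier in electronic energy at B3LYP-D3/TZVP in the gas phase (above the separate reactants, each as the data set optimised it on its own) was 12.3 kcal/mol too low. On the new nitrogen-nitrogen bond: the blind forecast of 1.80 Å for N5-N6 at the transition state was 0.18 Å too long. On the breaking bond at carbon: the forecast of 1.90 Å for C2-N6 was 0.31 Å too long. On the look of the saddle point: the blind forecast that the transition state would be central holds: the transition state is central.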